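`CCC(=O)c1cc[n:2]cc1.C[C:6]1(C(F)(F)F)[O:4][O:8]1`

How does the oxygen get from the peroxide ring onto the pyridine nitrogen, and how high is the climb?

Let us start with the drawing. In the first partner, N2 is the ring nitrogen of a pyridine. It bears no substituent, and the ring carbon opposite it carries a ketone side chain, a propanoyl group. In the second partner, C6 bears a methyl group and a trifluoromethyl group. C6 is bonded to both O4 and O8, and those two oxygens are bonded to each other. The reaction as drawn is `CCC(=O)c1cc[n:2]cc1.C[C:6]1(C(F)(F)F)[O:4][O:8]1>>CCC(=O)c1cc[n+:2]([O-:4])cc1.C[C:6](C(F)(F)F)=[O:8]`. The step drawn here, read from left to right, is an oxidation of a pyridine at nitrogen to its N-oxide by a dioxirane. Reading the two sides against each other: N2-O4 forms, O4-O8 breaks, O4-C6 breaks, and O8-C6 rises to a double bond.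

Take first what a blind forecast made of these structures. The forecaster reasoned that the lone pair on N2 should attack O4 along the axis of the weak O4-O8 bond. It reasoned that the trifluoromethyl group on C6 would lower the barrier, and that the ketone side chain opposite N2 would raise it a little. The forecaster expected the rupture of O4-O8 to lead the formation of N2-O4 along the path. It reasoned that the step should be strongly exothermic, so the transition state should be early. The forecaster pictured a single stage through one transition state.

Now to the calculation. Unless the sentence names something else, read every energy as electronic energy at B3LYP-D3(BJ)/def2-SVP in the gas phase and every barrier as measured from the complex of the two partners. By bond order is meant the Wiberg bond order in the IAO basis, by charge the IAO charge.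

Where does the transition state lie? The transition state is reached at 38% of the stretch of the path in which the bonds change. Look at the three bonds around O4: 38% into the stretch of the path in which the bonds change, the electronic energy at B3LYP-D3(BJ)/def2-SVP in the gas phase stands at 9.9 kcal/mol above the complex of the two partners; N2-O4 is 1.80 Å long (bond order 0.49), O4-O8 is 1.93 Å long (0.46), O4-C6 is 1.44 Å long (0.84).

How high is that saddle? The calculation reports a barrier that comes to 18.7 kcal/mol above the complex of the two partners, in electronic energy at ωB97M-V/def2-TZVP//B3LYP-D3(BJ)/def2-SVP in the gas phase. The path's own energies give a barrier that comes to 9.9 kcal/mol above the complex of the two partners, in electronic energy at B3LYP-D3(BJ)/def2-SVP in the gas phase. The blind forecast of 13.0 kcal/mol for the barrier in electronic energy above the complex of the two partners at B3LYP-D3(BJ)/def2-SVP in the gas phase came out 3.1 kcal/mol too high. On its position: the blind forecast that the transition state would be early holds: at the transition state the three forming and breaking bonds stand, on average, at 34% of their change in bond order; under 40% counts as early and over 60% as late, so it is early; the per cent of the stretch measures something else, the place on the way.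

Do the bonds change together or one after the other? Along the path O4-O8 changes before O4-C6. The blind forecast that O4-O8 would change before N2-O4 along the path has the numbers leaning its way: the bond orders at the transition state put O4-O8 ahead, though not by enough on every measure for a firm call.

Then look again at the bonds around O4: 99% into the stretch of the path in which the bonds change, the electronic energy at B3LYP-D3(BJ)/def2-SVP in the gas phase stands at 32.6 kcal/mol below the complex of the two partners; N2-O4 is 1.27 Å long (bond order 1.25), O4-O8 is 2.57 Å long (0.04), O4-C6 is 2.17 Å long (0.10). At 99% of that stretch the path is not yet at its end: the energy there lies 6.3 kcal/mol above the minimum at the product end of the path. The step has a -38.9 kcal/mol reaction energy between the minima at the two ends of the path, in electronic energy at B3LYP-D3(BJ)/def2-SVP in the gas phase.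

And the shape of the path? The blind forecast that the path would run in one stage holds: the path has a single stage. This step's reaction energy is better taken from ωB97M-V/def2-TZVP, which on the same geometries gives -31.9 kcal/mol.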